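On seeing `C[C:3](C)=[CH:6]O.N[CH:8]=[O:9]>>C[C:3]1(C)[O:9][CH:8](N)[CH:6]1O`, the forecaster thought of a thermal four-centre cycloaddition in which two double bonds would close into a ring. Partner A is `C[C:3](C)=[CH:6]O`, which bears C3 and C6, and partner B is `N[CH:8]=[O:9]`, which bears C8 and O9. As drawn, C3 carries two methyl groups and C6 carries the hydroxyl group, while C8 carries the amino group and is double-bonded to O9. C6 bonds to C8 and C3 bonds to O9, so a ring of four atoms closes. The C3-C6 double bond drops to a single bond, and the C8-O9 double bond drops to a single bond.

The forecaster reasoned that a face-to-face union of two double bonds across four atoms would be orbitally disfavoured in the ground state. It thought that the polar pattern would offer scant help. The forecaster judged C3 to be the electron-rich end of partner A and C8 to be the electrophilic end of partner B. It argued that the required bonds paired the hydroxyl-bearing carbon with the carbonyl carbon and the electron-rich tertiary carbon with the carbonyl oxygen. The forecaster judged that neither a true diradical nor a true zwitterion would be well stabilised, and it inferred a figure for the barrier from that.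

For the geometry, the amino group on C8 was expected to push density onto O9. O9 should then be a reasonably good donor toward C3 once the C6-C8 contact had begun to draw density away from C3. The two methyl groups should support positive character on C3. The forecaster expected C3-O9 to be the more advanced of the two forming bonds, with C6-C8 lagging. It guessed a length for each. The forecaster concluded that the transition state would be central, with a geometry that should look neither clearly reactant-like nor clearly product-like.

The energy comes first, and for it unless something else is named, an energy here is an electronic energy at ωB97M-V/def2-TZVP on geometries from B3LYP-D3(BJ)/def2-SVP in the gas phase, and a barrier is counted from the separated molecules. The calculation gives a barrier of 51.7 kcal/mol in electronic energy above the separated molecules at ωB97M-V/def2-TZVP//B3LYP-D3(BJ)/def2-SVP in the gas phase. The blind forecast of 43.0 kcal/mol for the barrier in electronic energy above the separated molecules at ωB97M-V/def2-TZVP//B3LYP-D3(BJ)/def2-SVP in the gas phase came out 8.7 kcal/mol too low. The path runs in one stage.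

The optimised structure of the saddle point has C6-C8 at 1.82 Å at the transition state. The forecast of 2.25 Å for C6-C8 came out 0.43 Å too long. On the oxygen side stands C3-O9 at 2.17 Å. The forecast of 1.95 Å for C3-O9 came out 0.22 Å too short. The closed ring ends the path with C6-C8 at 1.55 Å at the product end of the path and C3-O9 at 1.47 Å.

Next come the frontier orbitals of the separated molecules. Partner A brings the HOMO of partner A at -5.8 eV at B3LYP-D3(BJ)/def2-SVP, and partner B brings the LUMO of partner B at 0.7 eV at B3LYP-D3(BJ)/def2-SVP. The gap from the HOMO of partner B to the LUMO of partner A at B3LYP-D3(BJ)/def2-SVP, 8.1 eV, is larger than the gap from the HOMO of partner A to the LUMO of partner B at B3LYP-D3(BJ)/def2-SVP, 6.5 eV.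

The electrons themselves are the next question, and the measures for them need defining: bond orders are Wiberg bond orders in the IAO basis and charges are IAO charges, at B3LYP-D3(BJ)/def2-SVP. Partner A has given up 0.31 e of charge at the transition state, and partner B has taken up 0.31 e of charge at the transition state. The path starts with a charge of -0.05 e on C3 at the reactant end of the path and a charge of -0.48 e on O9. The saddle point then has a charge of 0.26 e on C3 at the transition state and a charge of -0.66 e on O9.

How far have the bonds come? The two forming bonds appear as C6-C8 with a bond order of 0.56 and C3-O9 with a bond order of 0.22. The two drawn double bonds appear as C3-C6 with a bond order of 1.17 and C8-O9 with a bond order of 1.23. C6-C8 stands at 59% of its change in bond order, and C3-O9 stands at 25% of its change in bond order. The blind forecast that C3-O9 would be the more advanced forming bond does not hold: C6-C8 leads. On average the two forming bonds stand at 42% of their change in bond order, and the calculation assigns a synchronicity of 0.59 at the transition state. The blind forecast that the transition state would be central holds: the transition state is central.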